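Bonds to make and break in `C[C:6]1=[CH:4][CH:1]=[C:5](C#N)[CH2:9][S:8](=O)(=O)[CH2:3]1>>C[C:6](/[CH:4]=[CH:1]\[C:5](C#N)=[CH2:9])=[CH2:3].O=[S:8]=O`: C9-S8 and C3-S8 break, C9-C5, C1-C4 and C6-C3 each rise to a double bond, and C5-C1 and C4-C6 each drop to a single bond. The step drawn here, read from left to right, is a cheletropic loss of sulfur dioxide from a 2,7-dihydrothiepine 1,1-dioxide to a hexa-1,3,5-triene whose middle double bond is cis along the chain. The reactant is one seven-membered ring, running C6, C4, C1, C5, C9, S8, C3 and back to C6, with two oxygens on S8 and the sulfur held between the two ring methylene carbons, C9 and C3. C5, next to C9, carries the cyano group; C6, next to C3, carries a methyl group. C1 and C4 each carry one hydrogen and link C5 to C6. The product side has two separate molecules. One is an open chain of six carbons, C3, C6, C4, C1, C5, C9, whose two ends, C3 and C9, are methylene termini of double bonds. The other is sulfur dioxide, S8 with the same two oxygens and no carbon partner left. Reaction energies are differences between the separate, relaxed molecules of the two sides; both levels are run on one set of geometries, from B3LYP-D3(BJ)/def2-SVP; all energies are electronic energies in the gas phase. This step's reaction energy is 19.8 kcal/mol at B3LYP-D3(BJ)/def2-SVP and 22.7 kcal/mol at B3LYP-D3(BJ)/def2-TZVP; that is a shift of +2.9 kcal/mol. Within the class, over 137 counted steps, the shift has a median of +3.2 kcal/mol, eight of ten from +1.7 kcal/mol to +3.9 kcal/mol; among those counted, this step lies inside that span. For a further step in this class, the class's rule gives its reaction energy at B3LYP-D3(BJ)/def2-TZVP as the one at B3LYP-D3(BJ)/def2-SVP plus 3.2 kcal/mol, give or take 1.5 kcal/mol, as far as that span reaches from the median; that margin is on the change of level alone. Worked on this step, 19.8 kcal/mol plus 3.2 kcal/mol makes 23.0 kcal/mol; the calculation at B3LYP-D3(BJ)/def2-TZVP has 22.7 kcal/mol, 0.3 kcal/mol away, inside the margin.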